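`CC(C)(C)[N+:5](=[CH2:8])[O-:7].N#C[C:1](C#N)=[CH2:6]`

Two bonds have to be made, C8-C6 and O7-C1, in the reaction as drawn: `CC(C)(C)[N+:5](=[CH2:8])[O-:7].N#C[C:1](C#N)=[CH2:6]>>CC(C)(C)[N:5]1[CH2:8][CH2:6][C:1](C#N)(C#N)[O:7]1`. As drawn, from left to right, this step is a 1,3-dipolar cycloaddition of a nitrone to an alkene. On the left stands the nitrone `[CH2:8]=[N+:5]([O-:7])C(C)(C)C`, in which N5 carries a tert-butyl group, a formal positive charge, a double bond to the methylene carbon C8 and a single bond to O7, the atom with the formal negative charge. Its partner is the alkene `[CH2:6]=[C:1](C#N)C#N`, whose C1 bears two cyano groups and is doubly bonded to the methylene carbon C6. On the right stands one molecule, `CC(C)(C)[N:5]1[CH2:8][CH2:6][C:1](C#N)(C#N)[O:7]1`, with no formal charges. C8-C6 is a new bond between the two methylene carbons, and O7-C1 is a new bond between the nitrone oxygen and the carbon with the cyano groups. No connection between atoms on the left side is gone: C8-N5 drops to a single bond, and C6-C1 drops to a single bond. The product holds a ring of five atoms, joined in the sequence N5, C8, C6, C1, O7. C1 is bonded to O7, C6 and both cyano carbons and bears no hydrogen. Each reaction energy is taken between the separate, relaxed molecules of the two sides; electronic energies in the gas phase are used throughout; one set of geometries, optimised at B3LYP-D3(BJ)/def2-SVP, serves both levels. From M06-2X/def2-TZVP to ωB97M-V/def2-TZVP this step's reaction energy goes from -26.8 kcal/mol to -29.4 kcal/mol; the shift is -2.6 kcal/mol. Among the 482 steps counted for this class, the shift has a median of -1.6 kcal/mol, eight of ten from -2.5 kcal/mol to -0.8 kcal/mol; this step is among those counted and lies under that span. For a further step in this class, the reaction energy at ωB97M-V/def2-TZVP is estimated as the one at M06-2X/def2-TZVP less 1.6 kcal/mol, with a margin of 0.9 kcal/mol, as far as that span reaches from the median; what the margin covers is the shift's spread among the counted steps, not the error of either level. On this step: -26.8 kcal/mol less 1.6 kcal/mol gives -28.4 kcal/mol; at ωB97M-V/def2-TZVP the calculation gives -29.4 kcal/mol, a gap of 1.0 kcal/mol, outside the margin.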